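What has to be made and broken in `c1ccc(C2([S@H+:4][SiH2-:2])CC2)cc1>>c1ccc(C2([S:4][SiH3:2])CC2)cc1`?

Start with the two labelled bonds that the drawing changes: Si2-H4 forms and S4-H4 breaks. Both belong to the same hydrogen, H4, which is bound to sulfur on the left and to silicon on the right.

As drawn, from left to right, this step is a shift of a hydrogen from sulfur to silicon in the Lewis adduct of a silylene with a single thiol molecule, the second half of the insertion into the S-H bond, computed in the gas phase.

Now look at each side in turn. The reactant, `[SiH2-:2][SH+:4]C1(c2ccccc2)CC1`, is one molecule carrying two formal charges, a positive one on S4 and a negative one on Si2. Its silylene part is Si2 with two hydrogens of its own. Its thiol part is S4 with H4, and S4 stands on a carbon of a three-membered carbon ring, a ring carbon that also bears a phenyl group. In the labelled drawing of the reactant, S4 is marked as a stereocentre.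

The product, `[SiH3:2][S:4]C1(c2ccccc2)CC1`, is again one molecule. Si2 carries three hydrogens, the former H4 being the third of them. S4 has no hydrogen left and is a neutral sulfide sulfur, and the stereocentre mark at S4 is gone. Si2 has lost its negative formal charge along with the positive formal charge on S4. Both sides are neutral overall and hold the same atoms.

The two reaction energies told here are taken between the reactant and the product, each at its lowest located minimum, as the product side's energy less the reactant side's; a single level serves throughout, B3LYP-D3(BJ)/def2-SVP in the gas phase, for geometries and harmonic frequencies too; in this class one molecule becomes another; for the free energies every species is an ideal gas at 1 atm and 298.15 K; the entropy term is minus the temperature times the change of entropy, product side less reactant side, a plus sign for entropy lost. This step has an electronic reaction energy of -44.1 kcal/mol; in free energy it stands at -43.3 kcal/mol: a correction of +0.8 kcal/mol. The number of molecules stays the same, so translation and nearly all rotation carry over: the entropy term alone comes to +0.3 kcal/mol; zero-point energy and thermal enthalpy make up the other +0.5 kcal/mol of the correction. Taking every class together, over 17,607 computed steps in which one molecule becomes another, none larger than 26 non-hydrogen atoms, the middle one of the corrections is +0.1 kcal/mol; four in five stay between -1.6 kcal/mol and +3.1 kcal/mol; for any such step of a class not counted here the rule by the count of molecules lets the electronic reaction energy stand as the estimate; margin 3.0 kcal/mol. In this one class 141 steps are counted: median correction +1.3 kcal/mol, four fifths of them between +0.5 kcal/mol and +2.2 kcal/mol; this step's own correction lies inside that range. The class's own rule puts the reaction energy in free energy of a further step of the class at its electronic reaction energy plus 1.3 kcal/mol, margin 0.9 kcal/mol (how far that range reaches from its median: at least four in five of the counted steps stay within that margin); the two margins come from how far the corrections scatter; the error of the level itself is in neither; 0.9 kcal/mol on a median correction of 1.3 kcal/mol: more than half: what the class adds for a further step is the direction of the correction more than a number. Worked on this step, the rule by the count of molecules keeps -44.1 kcal/mol; the calculation has -43.3 kcal/mol; the two lie 0.8 kcal/mol apart, inside the count's margin of 3.0 kcal/mol. With the class known, -44.1 kcal/mol plus 1.3 kcal/mol comes to -42.8 kcal/mol, which leaves 0.5 kcal/mol to the computed -43.3 kcal/mol, inside the class's margin of 0.9 kcal/mol; of the two the class's rule lands nearer.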